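`[CH:1]#[N+:4][S-:7].C[C:5](C)=[CH:2]CC#N`

How far does the barrier of this ring closure shift when the cyanomethyl group on C2 is replaced by a 3-furyl ring?

Let us begin with the drawing. The reaction for the cyanomethyl member is `[CH:1]#[N+:4][S-:7].C[C:5](C)=[CH:2]CC#N>>C[C:5]1(C)[CH:1]=[N:4][S:7][C@@H:2]1CC#N`. C1 and S7 are the two ends of `[CH:1]#[N+:4][S-:7]`, with N4 between them. On the alkene, C5 carries two methyl groups, and C2 carries one hydrogen and the group that varies. Two bonds form, C1-C5 and S7-C2, while C1-N4 drops from a triple to a double bond and C5-C2 drops to a single bond. The other member starts from the alkene `C[C:5](C)=[CH:2]c1ccoc1`. In the cyanomethyl member a methylene stands between C2 and the cyano group, while in the 3-furyl member the ring is bonded to C2 directly. The change sits on C2, an atom that gains a bond.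

Now look at what a forecaster made of these structures alone. The forecaster reasoned that C2 would take on partial positive and radical-like character at the saddle point. It expected the 3-furyl ring to spread that character over its pi system through conjugation. The forecaster judged that the cyanomethyl group would offer C2 only a weaker inductive pull through its methylene. The forecaster concluded that the 3-furyl member would have the lower barrier, and it guessed the size of the gap as well.

Unless something else is named, an energy here is an electronic energy at ωB97M-V/def2-TZVP on geometries from B3LYP-D3(BJ)/def2-SVP in the gas phase, and a barrier is counted from the separated molecules. The blind forecast that the 3-furyl member would have the lower barrier does not hold: the barrier in electronic energy above the separated molecules at ωB97M-V/def2-TZVP//B3LYP-D3(BJ)/def2-SVP in the gas phase for the cyanomethyl member, 10.6 kcal/mol, is lower than that for the 3-furyl member, 12.4 kcal/mol. On the size of the gap, the blind forecast of 2.0 kcal/mol for the gap by which the 3-furyl member would lie below the other, both barriers taken in electronic energy above the separated molecules at ωB97M-V/def2-TZVP//B3LYP-D3(BJ)/def2-SVP in the gas phase, came out 3.8 kcal/mol too large. Going from the one member to the other, the barrier in electronic energy above the separated molecules at ωB97M-V/def2-TZVP//B3LYP-D3(BJ)/def2-SVP in the gas phase of the 3-furyl member lies 1.8 kcal/mol above that of the cyanomethyl member.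

Next come the transition states. The varied group stands on C2, and the forming bond that ends there is S7-C2. The other forming bond is C1-C5. By bond order is meant the Wiberg bond order in the IAO basis, at B3LYP-D3(BJ)/def2-SVP. For these two bonds, the two members are about the same in the mean share of their change in bond order that the two forming bonds have made, the share of its change in bond order that C1-C5 has made and the share of its change in bond order that S7-C2 has made, all at the transition state. As to the position on the path, the transition state is early in both members. Now ask how evenly the two bonds change: the synchronicity at the transition state of the cyanomethyl member, 0.91, is larger than that at the transition state of the 3-furyl member, 0.80.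

The step ends at the ring `CC1(C)C=NS[C@@H]1CC#N` for the cyanomethyl member and at `CC1(C)C=NS[C@H]1c1ccoc1` for the 3-furyl member. Between the two sides of each reaction, the reaction energy in electronic energy between the separate, relaxed molecules of the two sides at ωB97M-V/def2-TZVP//B3LYP-D3(BJ)/def2-SVP in the gas phase for the 3-furyl member, -51.0 kcal/mol, is higher than that for the cyanomethyl member, -52.1 kcal/mol. Beside all this stands a second pair of barriers: the barrier in electronic energy above the separated molecules at B3LYP-D3(BJ)/def2-SVP in the gas phase for the cyanomethyl member, 5.8 kcal/mol, is lower than that for the 3-furyl member, 7.0 kcal/mol.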